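`O=[C:13]=[O:14]` and `[OH:9][N:4]=[O:2]` are the starting structures of the first reaction. The former is carbon dioxide: a carbon atom, C13, with a double bond to an oxygen on either side, of which one oxygen bears the label O14. The other is nitrous acid: N4 holds a double bond to O2 and a single bond to O9, and O9 carries the hydrogen H9. H9 is the one hydrogen atom among all the atoms of these two molecules.

`C[N:7]=[C:10]=O` and `O[C:1](O)=[O:6]` are the starting structures of the second reaction. The former is methyl isocyanate: a methyl group on N7, N7 doubly bonded to C10, and C10 doubly bonded to an unlabelled oxygen at the end of the chain. The other is carbonic acid: C1 bears two hydroxyl groups and a double bond to O6. Hydrogen atoms are found on the methyl group and on the two hydroxyl groups, and none of them has a label.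

What changes in the first reaction is read off its product, `O=[C:13]([OH:14])[N+:4](=[O:2])[O-:9]`. Two bonds form and one breaks. N4-C13 forms and joins the nitrogen of nitrous acid to the carbon of carbon dioxide. O14-H9 forms, and O9-H9 breaks: the hydrogen leaves the oxygen of the acid and ends on an oxygen of what was carbon dioxide. C13-O14 drops to a single bond, and O14 becomes the oxygen of a hydroxyl group.

At the end C13 is the carbon of a carboxylic acid group, with its unlabelled oxygen still doubly bonded and O14 bearing the former H9. On the same carbon stands a nitro group: N4 is drawn with a positive formal charge, O2 doubly bonded to it, and O9 singly bonded with a negative formal charge. Neither formal charge is there at the start. N4 has two neighbours in nitrous acid and three in the product.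

At the saddle point five of the six named atoms form a ring: N4, C13, O14, H9 and O9. O2 stands outside the ring.

The product of the second reaction is `C[N:7]1[C:10](=O)[O:6][C:1]1(O)O`. Two bonds form and none breaks. N7-C1 forms between the nitrogen of the isocyanate and the carbon of carbonic acid. C10-O6 forms between the isocyanate carbon and the oxygen that was doubly bonded in carbonic acid. C1-O6 drops to a single bond, and N7-C10 drops to a single bond too.

The product is a ring of four atoms as drawn: N7, C10, O6 and C1. N7 keeps its methyl group, C10 keeps its double bond to the unlabelled oxygen, and C1 keeps both hydroxyl groups. C1, with three neighbours at the start, has four at the end. At the saddle point the reacting atoms form a ring of four atoms as well.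

Read side by side, the two reactions have several things in common. Each brings a molecule with two double bonds on one central carbon, carbon dioxide or the isocyanate, to an acid with a hydroxyl group. Each makes a new bond between a nitrogen and a carbon, and each turns a carbon-oxygen double bond into a single one.

They part in much else. The nitrogen that makes the new bond belongs to the acid in the first reaction and to the isocyanate in the second. The product of the first reaction has no ring and two formal charges; the product of the second has a ring and no formal charge. The acid gives up its hydroxyl hydrogen in the first reaction, while in the second both hydroxyl groups of carbonic acid pass through untouched, and the methyl group likewise. On the hydrogen and on the count of molecules, one or more of the bonds that form or break in the first reaction end at a hydrogen atom, in the second reaction none does; both start from two molecules and end as one.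

All barriers here stand at ωB97M-V/def2-TZVP on geometries from B3LYP-D3(BJ)/def2-SVP in the gas phase; each barrier is counted from the separated molecules. A frequency calculation at B3LYP-D3(BJ)/def2-SVP gives the zero-point and thermal terms; the temperature is 298.15 K.

The first reaction's barrier in kcal/mol: electronic energy 28.3; with zero-point energy 28.2; enthalpy 27.1; free energy (harmonic, 1 atm) 38.2; free energy (low modes after Grimme, 1 M) 36.3.

The barrier of the second reaction, kind by kind, in kcal/mol: 33.0 (electronic energy), 33.5 (with zero-point energy), 32.8 (enthalpy), 45.3 (free energy, harmonic, 1 atm), 43.5 (free energy, low modes after Grimme, 1 M).

From 1 atm to 1 M both free-energy barriers fall by 1.9 kcal/mol at 298.15 K (RT ln 24.46): in each reaction two molecules become one saddle point. Apart from the standard state, the last step moves the first reaction's barrier by about 0.0 and the second's by about +0.2 kcal/mol: the low modes' treatment after Grimme.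

H9 passes from the oxygen O9 to the oxygen O14: among the 241 reactions from two molecules, where a hydrogen goes from oxygen to oxygen, the zero-point step has a median of +0.1 and its first and last tenth at -1.2 and +1.2 kcal/mol: the first reaction's, -0.1 kcal/mol, lies between these two tenths. For the closure of the four-membered ring by N7, C10, O6 and C1, +0.5 kcal/mol is the second reaction's zero-point step; the 346 reactions from two molecules with no hydrogen among the atoms whose bonds form or break, whose changing bonds close a ring of four, have a median of +1.3, with the first tenth at +0.5 and the last at +2.3 kcal/mol: it lies just at the first.

With the nitro compound and the four-membered ring side by side, with zero-point energy the first reaction's barrier changes by -0.1 and the second reaction's by +0.5 kcal/mol: the lower step, by 0.6 kcal/mol, is the first reaction's. Counted off the drawings, nitrous acid has one bond to hydrogen, the methyl group three and the two hydroxyl groups of carbonic acid two; in the calculation, the first reaction has one mode above 2,500 cm-1 in the two separate molecules and none at the saddle point; the second has five and five; in both the first count equals the number of bonds to hydrogen atoms; in the first reaction one bond to hydrogen breaks, O9-H9, and one such mode is missing at the saddle point; in the second reaction none breaks and none is missing. O9-H9 breaks on the way to the nitro compound, and the first reaction's zero-point step has -5.4 from the modes above 2,500 cm-1 and +5.3 kcal/mol from all other modes together, the second's -0.1 and +0.6 kcal/mol: the part of the modes above 2,500 cm-1 is the lower in the first reaction, by 5.3 kcal/mol. What the modes above 2,500 cm-1 take in the first reaction, all other modes together about give back. Across the pair of hydrogen transfer and ring closure, the zero-point step is the lower where a hydrogen is among the atoms whose bonds form or break, as in 72 of 100 pairs of this kind.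

From carbon dioxide with nitrous acid to methyl isocyanate with carbonic acid, in electronic energy the second reaction's barrier is the higher by 4.7 kcal/mol, in free energy (low modes after Grimme, 1 M) by 7.2 kcal/mol: the gap has grown by 2.5 kcal/mol.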